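`CC(C)(C)c1ccc[c:3]([O:7][C:4](C)=[S:9])c1>>CC(C)(C)c1ccc[c:3]([S:9][C:4](C)=[O:7])c1`

`C[C:4](=[S:9])[O:7][c:3]1cccc(C#N)c1>>C[C:4]([S:9][c:3]1cccc(C#N)c1)=[O:7]`

The two reactions drawn here belong to one class: read from left to right, each is a 1,3 shift of an aryl group from oxygen to sulfur in O-aryl thiono compounds.

Same in both reactions: the reacting core. Each starting molecule is an aryl thiono ester of acetic acid. C4 carries a methyl group, is double-bonded to S9 and single-bonded to O7, and O7 is attached to C3 of a benzene ring. The bond changes are also shared. C3-O7 breaks and C3-S9 forms, with the ring carbon C3 exchanging its oxygen partner for sulfur. Inside the thiono ester unit, C4-S9 drops to a single bond and O7-C4 rises to a double bond. The methyl group stays on C4, and the ring stays intact.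

The one change is a ring substituent. The tert-butyl member has a tert-butyl group and the cyano member has a cyano group, at the same ring position in both. That position is meta to C3, with one ring carbon bearing hydrogen between it and C3. The group is bonded to none of C3, O7, C4 or S9, and it is attached to neither ring carbon next to C3.

Each product is an aryl thiol ester of acetic acid, with C4 double-bonded to O7, C4 single-bonded to S9, and S9 attached to C3: `CC(=O)Sc1cccc(C(C)(C)C)c1` for the tert-butyl member and `CC(=O)Sc1cccc(C#N)c1` for the cyano member.

No structure is optimised anew for either level: the geometries are those of B3LYP-D3(BJ)/def2-SVP; for either member a barrier is the height above the reactant at its lowest located minimum; the kind of energy and the medium stay the same throughout: electronic energy, in the gas phase; at 1.0 kcal/mol or less a gap counts as too close to call. The tert-butyl member comes to a barrier of 42.2 kcal/mol at B3LYP-D3(BJ)/def2-SVP, the cyano member to one of 40.8 kcal/mol; between the two lies a gap of 1.4 kcal/mol, the cyano member being the lower. For the tert-butyl member the barrier at B3LYP-D3(BJ)/def2-TZVP is 40.1 kcal/mol, for the cyano member it is 38.8 kcal/mol; between the two lies a gap of 1.3 kcal/mol, the cyano member being the lower. From B3LYP-D3(BJ)/def2-SVP to B3LYP-D3(BJ)/def2-TZVP the tert-butyl member's barrier moves by -2.1 kcal/mol and the cyano member's by -2.0 kcal/mol; the gap, the cyano member's barrier less the tert-butyl member's, goes from -1.4 kcal/mol to -1.3 kcal/mol: a move of 0.1 kcal/mol. With 177 pairs of 162 reactions of this class counted, a gap moves by 0.1 kcal/mol in the median where a barrier moves by 2.2 kcal/mol (sizes alone), and by 0.3 kcal/mol or less in eight pairs of ten; of the 48 pairs with a called gap at B3LYP-D3(BJ)/def2-SVP the order is the same at B3LYP-D3(BJ)/def2-TZVP for 43, the other way round for none and too close to call for 5; this pair is among those counted. When a further pair of the class is taken up, the gap at B3LYP-D3(BJ)/def2-TZVP is estimated as the gap at B3LYP-D3(BJ)/def2-SVP, plus or minus 0.3 kcal/mol in eight cases of ten; a single barrier is another matter: its median move, 2.2 kcal/mol, is at least twice the gap's, 0.1 kcal/mol; the 0.3 kcal/mol comes from the spread of the gaps' moves and says nothing of the error of either level. For this pair the gap's move is 0.1 kcal/mol: within the 0.3 kcal/mol that covers eight cases of ten; the order of the two holds, with the cyano member the lower at B3LYP-D3(BJ)/def2-SVP as at B3LYP-D3(BJ)/def2-TZVP.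

How often such an estimate holds was counted on some computed cases of the class; for further cases it may hold less often.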